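Start with what the forecaster could see, and what it could not. It had the structures, the bonds that change, the level, the medium and the question. It had no number of the calculation. So put yourself in its place and read the drawing first.

Here, partner A is `C[CH-:8]/[NH+:2]=[CH:6]/N`, which bears N2, C6 and C8, and partner B is `[CH4:4]`, which bears C4 and H4. In partner A, C8 carries the formal negative charge, N2 carries the formal positive charge, and C6 carries an amino group. Partner B has nothing but carbon-hydrogen bonds.

What must happen? H4 leaves C4 and goes to C6, and C4 bonds to C8. So C8-C4 forms, C6-H4 forms, C4-H4 breaks, and C6-N2 drops to a single bond. Count the reacting atoms C8, N2, C6, H4 and C4, and you have a ring of five atoms at the transition state. In the product, C8 carries two methyl groups, one of them C4, and N2. C6 carries N2, the amino group and the former H4.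

How did the forecaster reason from there? The forecaster reasoned that the carbon-hydrogen bond of partner B was strong and nonpolar and would have to stretch before partner A could engage it. The forecaster argued that the amino group would make C6 less willing to accept a hydride. The forecaster concluded that both costs would push the barrier up. For the transition state, the forecaster expected C4-H4 to be stretched but still unbroken, with C6-H4 somewhat longer than that. The forecaster thought that a strongly exothermic conversion would keep the transition state from being late, and it concluded that the saddle point would be central.

Now turn to the calculation. What sort of path is this? The path runs in one stage, and the transition state has a single imaginary frequency of 1339i cm-1. What moves in that mode? Of the stretching of the three forming and breaking bonds in the imaginary mode, C6-H4 makes up 47%, and of the stretching of the three forming and breaking bonds in the imaginary mode, C4-H4 makes up 53%. Of the stretching of the three forming and breaking bonds in the imaginary mode, C8-C4 makes up 0%.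

How high is the climb? Energies are given in electronic energy at ωB97M-V/def2-TZVP//B3LYP-D3(BJ)/def2-SVP in the gas phase, unless something else is named, and a barrier is counted from the separated molecules. You can divide the climb into the cost of distorting each partner and the interaction between them. The 29.4 kcal/mol of electronic energy to distort partner A, the 36.1 kcal/mol of electronic energy to distort partner B and the electronic interaction energy of -28.4 kcal/mol between them add up to the barrier of 37.1 kcal/mol in electronic energy above the separated molecules at B3LYP-D3(BJ)/def2-SVP in the gas phase. Which partner pays more? The electronic distortion energy of partner A at B3LYP-D3(BJ)/def2-SVP in the gas phase, 29.4 kcal/mol, is smaller than that of partner B, 36.1 kcal/mol. The reference value for this step is a 39.0 kcal/mol barrier in electronic energy above the separated molecules at ωB97M-V/def2-TZVP//B3LYP-D3(BJ)/def2-SVP in the gas phase. The blind forecast of 45.0 kcal/mol for the barrier in electronic energy above the separated molecules at ωB97M-V/def2-TZVP//B3LYP-D3(BJ)/def2-SVP in the gas phase was 6.0 kcal/mol too high.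

Which pairing of frontier orbitals lies closer? The gap from the HOMO of partner A to the LUMO of partner B at B3LYP-D3(BJ)/def2-SVP, 5.9 eV, is smaller than the gap from the HOMO of partner B to the LUMO of partner A at B3LYP-D3(BJ)/def2-SVP, 10.9 eV. Next comes the charge, and for that you need one convention: the bond orders are of Wiberg's kind, in the IAO basis and the charges are IAO charges, at B3LYP-D3(BJ)/def2-SVP. At the saddle point, partner A has given up 0.13 e of charge at the transition state, and partner B has taken up 0.13 e of charge at the transition state. On C8 you go from -0.19 e on C8 at the reactant end of the path to -0.05 e on C8 at the transition state.

Now follow the hydrogen. On the side it leaves, you begin with C4-H4 measuring 1.10 Å at the reactant end of the path, and the saddle point has C4-H4 measuring 1.47 Å at the transition state. The forecast of 1.38 Å for C4-H4 was 0.09 Å too short, which counts as a hit. What about the side that receives it? The path ends with C6-H4 measuring 1.11 Å at the product end of the path, and the saddle point has C6-H4 measuring 1.36 Å at the transition state. The forecast of 1.40 Å for C6-H4 was 0.04 Å too long, which counts as a hit. But the guess that C6-H4 would be longer than C4-H4 at the transition state does not hold: it is the shorter of the two.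

And the carbon-carbon link? Its path ends with C8-C4 measuring 1.54 Å at the product end of the path, and the saddle point has C8-C4 measuring 2.54 Å at the transition state.

How far has each bond come? The bond order of C8-C4 at the transition state, 0.34, is smaller than that of C6-H4, 0.51. At the transition state, C6-H4 is further along than C8-C4. In percentages, C8-C4 has made 33% of its change in bond order at the transition state, and C6-H4 has made 54% of its change in bond order. For the bond that breaks, C4-H4 has made 54% of its change in bond order. On average the three forming and breaking bonds stand at 47% of their change in bond order. The blind forecast that the transition state would be central holds: the saddle point is central.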